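`c1ccc([N+:3](=[CH2:6])[O-:2])cc1.C[C:4]#[CH:1]`

The ring of atoms in which the bonds change has five members at the saddle point: C6, N3 and O2 of one molecule, C1 and C4 of the other. The reaction as drawn is `c1ccc([N+:3](=[CH2:6])[O-:2])cc1.C[C:4]#[CH:1]>>C[C:4]1=[CH:1][CH2:6][N:3](c2ccccc2)[O:2]1`. As drawn, from left to right, this step is a 1,3-dipolar cycloaddition of a nitrone to an alkyne.

The nitrone, `[CH2:6]=[N+:3]([O-:2])c1ccccc1`, is a neutral molecule with two formal charges: N3 carries the positive one and O2, joined to it by a single bond, carries the negative one. N3 has three neighbours: O2, the methylene carbon C6, which is attached by a double bond, and one carbon of an unsubstituted phenyl ring. C6 bears two hydrogens beside its bond to N3. The alkyne, `[CH:1]#[C:4]C`, is propyne. Its triple bond joins C1, the terminal carbon with one hydrogen, to C4, which bears a methyl group. The three-atom unit of the nitrone has C6 and O2 as its ends, and the triple bond has C1 and C4 as its ends. As drawn, C6 pairs with C1 and O2 pairs with C4: the methylene carbon meets the hydrogen-bearing end of the alkyne, and the oxygen meets the methyl-bearing end. Two bonds form, C6-C1 and O2-C4. In the same step C6-N3 drops to a single bond and C1-C4 drops to a double bond. The phenyl ring on N3 and the methyl group on C4 are drawn unchanged on both sides.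

The product, `C[C:4]1=[CH:1][CH2:6][N:3](c2ccccc2)[O:2]1`, holds a new ring of five atoms, closed by C6-C1 and O2-C4, and it carries no formal charges. In it C4 bears O2 beside its methyl group, C1 bears C6 beside its hydrogen, and C6 is a methylene carbon between N3 and C1.

B3LYP-D3(BJ)/def2-SVP for energies, geometries and harmonic frequencies alike, ideal gases at 298.15 K and 1 atm each; in this class two molecules meet at the saddle point, and barriers count from the separated molecules. Added here are the changes in zero-point energy and thermal enthalpy and the entropy term, which is minus the temperature times the change in entropy. The barrier goes from 5.3 kcal/mol in electronic energy to 17.6 kcal/mol in free energy: by +12.3 kcal/mol. By itself the entropy term is +11.6 kcal/mol: two molecules that moved freely are one unit at the saddle point, and that motion is now vibration. Four in five of 201 counted reactions of the class show a correction from +12.0 kcal/mol to +14.2 kcal/mol, median +13.1 kcal/mol; here it lies inside that range. For a further reaction of the class: its electronic barrier plus 13.1 kcal/mol, margin 1.1 kcal/mol: enough in at least four of five counted reactions. 5.3 kcal/mol plus 13.1 kcal/mol makes 18.4 kcal/mol; computed: 17.6 kcal/mol; the gap, 0.8 kcal/mol, lies inside the margin.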